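Good, look at the board with me. Start with the two molecules as drawn, and ask what sits on each reacting atom. One molecule is `[CH2:9]=[N+:6]([O-:1])CC(=O)OC`. Its C9 is a methylene end, double-bonded to N6. Three things sit on N6: that C9, the negatively charged O1, and a methylene link to the ester group. N6 itself carries the formal positive charge. The other molecule is `C/[CH:2]=[CH:3]\C(F)(F)F`, an alkene with two different ends. C2 bears a methyl group, C3 bears a trifluoromethyl group, and each of the two also bears one hydrogen. Now put the two side by side: `COC(=O)C[N+:6](=[CH2:9])[O-:1].C/[CH:2]=[CH:3]\C(F)(F)F>>COC(=O)C[N:6]1[CH2:9][C@@H:3](C(F)(F)F)[C@@H:2](C)[O:1]1`.

The step drawn here, read from left to right, is a 1,3-dipolar cycloaddition of a nitrone to an alkene.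

Now read off the drawing what has to change. Two bonds form, C9-C3 and O1-C2. C9-N6 drops to a single bond, and C3-C2 drops to a single bond. The drawn product holds a ring of five atoms, namely N6, C9, C3, C2 and O1, with the link to the ester group still on N6, the trifluoromethyl group on C3 and the methyl group on C2. Here you follow the exo path, with the methyl group as the reference group.

Now for the conventions of what comes next: here the level is B3LYP-D3(BJ)/def2-SVP in the gas phase, energies are told in electronic energy and a barrier is measured from the complex of the two partners, save where something else is named. One more convention: the charges are IAO charges and the bond orders are of Wiberg's kind, in the IAO basis.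

Put your finger on C9-C3 and on O1-C2: once 4% of the stretch of the path in which the bonds change lies behind, the electronic energy at B3LYP-D3(BJ)/def2-SVP in the gas phase has come to 4.5 kcal/mol above the complex of the two partners; C9-C3 measures 2.73 Å (bond order 0.07), O1-C2 measures 2.48 Å (0.08).

Now, where does the transition state lie? The transition state is reached at 47% of the stretch of the path in which the bonds change.

How high is it? The climb comes out as an 11.1 kcal/mol barrier above the complex of the two partners, in electronic energy at B3LYP-D3(BJ)/def2-SVP in the gas phase. Beside it stands the second computed value, a 14.5 kcal/mol barrier above the complex of the two partners, in electronic energy at ωB97M-V/def2-TZVP//B3LYP-D3(BJ)/def2-SVP in the gas phase.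

And how far have the bond changes come there? Judged by how far the bond changes have come at the transition state, 35% on average (under 40% early, over 60% late), the transition state is early; the per cent of the stretch says where it lies on the way, which is another measure. Along the path the bonds change in one stage.

Now look once more at C9 with C3 and O1 with C2: once 74% of the stretch of the path in which the bonds change lies behind, the electronic energy at B3LYP-D3(BJ)/def2-SVP in the gas phase has come to 1.6 kcal/mol above the complex of the two partners; C9-C3 measures 1.89 Å (bond order 0.74), O1-C2 measures 1.84 Å (0.66).

The point at 74% of that stretch is not the path's end: its energy stands 28.7 kcal/mol above the minimum at the product end of the path. The calculation gives a -27.1 kcal/mol reaction energy between the minima at the two ends of the path, in electronic energy at B3LYP-D3(BJ)/def2-SVP in the gas phase.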